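`CC(C)(C)[S@:1](=[O:9])[S:8][CH2:5]c1cc(F)cc(F)c1>>CC(C)(C)[S:1][OH:9].Fc1cc(F)cc([CH:5]=[S:8])c1`

`CC(C)(C)[S@@:1](=[O:9])[S:8][CH2:5]c1ccccc1>>CC(C)(C)[S:1][OH:9].c1ccc([CH:5]=[S:8])cc1`

The two reactions shown share their class: either one, taken from left to right as drawn, is a syn elimination of a thiosulfinate over five centres, giving a thiocarbonyl compound and a sulfenic acid.

One group separates the two structures: the 3,5-difluorophenyl member has a 3,5-difluorophenyl ring on C5, and the phenyl member has a plain phenyl ring there. The left-hand side of each reaction is one molecule, a thiosulfinate. Its S1 carries a tert-butyl group, a double bond to O9 and a single bond to S8, and S8 is joined to the benzylic carbon C5, which bears H5. The right-hand side of each reaction is two molecules. One is the sulfenic acid, common to both members, with the tert-butyl group on S1, S1 bonded to O9 and O9 bonded to the former H5. The other is the thiocarbonyl compound, in which C5 is double-bonded to S8.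

For both members, the new bond on the right-hand side is H5-O9. Gone from the left-hand side are H5-C5 and S8-S1. C5-S8 rises to a double bond, and S1-O9 drops to a single bond.

The changed ring stands directly on C5 on both sides, and C5 is an atom whose bonds change. The two fluorine atoms of the 3,5-difluorophenyl member are further off, at the two meta positions of that ring. The phenyl member has hydrogen atoms at those positions.

Reaction energies are ranked with their signs, the more negative being the lower, and not ranked at 1.0 kcal/mol or less apart; structures are not part of the comparison: reactants and products are those optimised at B3LYP-D3(BJ)/def2-SVP for both levels; one definition serves both members: right-hand side less left-hand side, taken between the separate, relaxed molecules of the two sides; gas phase and electronic energy are common to the four reaction energies.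

For the reaction energy at B3LYP-D3(BJ)/def2-SVP the calculation returns 15.4 kcal/mol for the 3,5-difluorophenyl member and 13.6 kcal/mol for the phenyl member, so that the phenyl member lies 1.8 kcal/mol lower.

The reaction energies at B3LYP-D3(BJ)/def2-TZVP are 21.1 kcal/mol (the 3,5-difluorophenyl member) and 19.5 kcal/mol (the phenyl member), so that the phenyl member lies 1.6 kcal/mol lower.

The difference, the phenyl member's reaction energy less the 3,5-difluorophenyl member's, is what a formal exchange would cost or give: the phenyl member's reaction forwards together with the 3,5-difluorophenyl member's backwards.

The step from B3LYP-D3(BJ)/def2-SVP to B3LYP-D3(BJ)/def2-TZVP changes the reaction energy of the 3,5-difluorophenyl member by +5.7 kcal/mol and that of the phenyl member by +5.9 kcal/mol; the difference reads -1.8 kcal/mol at B3LYP-D3(BJ)/def2-SVP and -1.6 kcal/mol at B3LYP-D3(BJ)/def2-TZVP and so changes by 0.2 kcal/mol.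

For this class the count runs over 82 pairs, which draw on 64 reactions: this change of level shifts a reaction energy by 7.2 kcal/mol and the difference within a pair by 0.6 kcal/mol, median sizes; in eight pairs out of ten the difference changes by at most 1.4 kcal/mol; of 65 pairs with a lower member at B3LYP-D3(BJ)/def2-SVP, that member is still the lower at B3LYP-D3(BJ)/def2-TZVP in 58, the other one in none, and the call is too close in 7; this pair was itself counted for the class.

If a pair is a new one of this class, the difference at B3LYP-D3(BJ)/def2-TZVP can be put equal to the one at B3LYP-D3(BJ)/def2-SVP, a rule that is off by 1.4 kcal/mol or less eight times out of ten; the lower member stays the lower in 58 of 65 pairs that can be ranked; a difference changes by 0.6 kcal/mol in the median, a reaction energy on its own shifts by 7.2 kcal/mol: at least twice as much; agreement between the two settings is counted; the accuracy of either level is a separate matter.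

Carried over unchanged, this pair's difference would be off by 0.2 kcal/mol, within the 1.4 kcal/mol allowed; at B3LYP-D3(BJ)/def2-SVP as at B3LYP-D3(BJ)/def2-TZVP, the lower reaction energy belongs to the phenyl member.

How often such an estimate holds was counted on some computed cases of the class; for further cases it may hold less often.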